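I have the barrier of this ring closure from two kinds of calculation on the same geometries: how far apart do the two lie, and what do I allow for on a next step of its kind?

Let us begin with the drawing, `C/[N:5]=[C:9](C)/[C:2](C)=[CH:1]/O>>C[N:5]1[C:9](C)=[C:2](C)[CH:1]1O`, and read the groups off it: methyl groups sit on N5, C9 and C2, while C1 bears a hydroxy group and one hydrogen.

The steps of its class are taken from two public data sets and computed anew: those in which the same pattern of bonds between the same elements forms, breaks and changes in order.

The reactant `C/[N:5]=[C:9](C)/[C:2](C)=[CH:1]/O` is an open chain. Its backbone runs through N5, C9, C2 and C1, with a double bond between N5 and C9, a single bond between C9 and C2, and a double bond between C2 and C1. The two ends of that backbone are N5 and C1, and they stand unbonded in the reactant.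

In the step, C1-N5 forms, and this is the one new bond; no bond breaks. C2-C1 drops to a single bond, C9-C2 rises to a double bond, and C9-N5 drops to a single bond. At the saddle point the reacting atoms form a ring of four atoms.

The product `C[C:2]1=[C:9](C)[N:5](C)[CH:1]1O` holds a four-membered ring of one nitrogen and three carbons. In it N5 bears its methyl group, C1 bears the hydroxy group and its hydrogen, and C9 and C2 each bear a methyl group on the double bond of the ring.

Electronic energies in the gas phase, barriers from the minimum at the reactant end of the path; both levels on geometries from B3LYP-D3(BJ)/def2-SVP.

The barrier of this step: 31.9 kcal/mol at B3LYP/def2-SVP; 32.3 kcal/mol at B3LYP-D3(BJ)/def2-SVP; the move, +0.4 kcal/mol.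

For that change the class's median is -0.1 kcal/mol over 261 steps computed alike; eight of ten lie between -0.7 kcal/mol and +0.4 kcal/mol; this step lies at the upper edge of that span.

The class's median move, -0.1 kcal/mol, is small: what counts on a next step of this class computed alike is the allowance: the barrier at B3LYP/def2-SVP with the median added came within 0.6 kcal/mol of the barrier at B3LYP-D3(BJ)/def2-SVP in eight of ten or more of these steps.

This step's own sum, 31.8 kcal/mol, misses its barrier at B3LYP-D3(BJ)/def2-SVP by 0.5 kcal/mol: within the allowance; without the median added the miss is 0.4 kcal/mol; this step is one of the 261 steps counted.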